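`[CoH:4]<-1(<-[C-:3]#[O+])(<-[CH2:1]=[CH:2]1CONC(CN1C(/C(=C/CCCC)SC1=O)=O)=O)(<-[C-]#[O+])<-[C-]#[O+]`

A: Around Co4 sit the hydride H4, the alkene C1-C2 and the carbonyl groups, C3 among them. C2 also bears a chain with an oxygen next to its methylene group, and that chain ends in a thiazolidinedione ring with a pentylidene group. Here is the step: `[CoH:4]<-1(<-[C-:3]#[O+])(<-[CH2:1]=[CH:2]1CONC(CN1C(/C(=C/CCCC)SC1=O)=O)=O)(<-[C-]#[O+])<-[C-]#[O+]>>[Co:4](<-[C-:3]#[O+])(<-[C-]#[O+])(<-[C-]#[O+])[CH2:1][CH2:2]CONC(=O)CN1C(S/C(C1=O)=C\CCCC)=O`

B: How do I read the marks on Co4?

A: Arrows in the drawing mark atoms through which ligands lend electrons to the metal, and neighbouring carbons with arrows are held side-on as one unit.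

B: What else does the start hold on the metal?

A: At the start Co4 bears three carbon monoxide ligands. The alkene starts lined up with the bond from Co4 to H4.

B: And where does C3 stand?

A: At the start C3 stands opposite H4 on Co4, and at the end it stands beside H4.

B: What kind of step is this?

A: In kind, the step is an insertion of an alkene into a cobalt-hydrogen bond that gives the linear alkyl. In the final drawing C1 is bonded to Co4 and C2 carries the former H4, while the chain and the thiazolidinedione ring come through unchanged. C2-H4 forms while Co4-H4 and Co4-C2 turn into an agostic contact. The drawing omits it, but at the end H4 and C2 are still held by Co4, an agostic contact.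

B: How were these points computed?

A: Both energies and geometries are those of a neural network potential named OrbMol v2; OrbMol v2 was fitted to ωB97M-V/def2-TZVPD, and a small network trained at that level on like steps corrected energies and geometries alike. The complex was taken as a singlet throughout.

B: The forecaster was given the drawing, the kind of step, the method and a note on the starting form, and no number. The forecaster counted a full electron shell on Co4 at the start and an alkyl short of that count at the end, and it judged that this loss was offset by trading a weak side-on hold and a cobalt-hydrogen bond for a strong carbon-hydrogen bond and a cobalt-carbon bond. It reasoned that the alkene was already in line with a mobile hydride, that H4 only had to slide across to C2, and that little reorganisation was needed, which pointed to a low barrier. It added that C3, opposite H4, pulled strongly on the metal and weakened the bond from Co4 to H4. It judged the chain on C2 bulky and slightly electron-withdrawing, yet far enough from the metal to change the barrier only modestly, and it treated the distant ring and its side chain as spectators. It expected the final form to recover some stability through an agostic contact at C2 or a weak contact with a pendant oxygen, and it called the step moderately downhill. It placed the saddle point early to central, with H4 still near Co4 and the new bond to C2 still long.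

A: What did the calculation give?

B: Values are gas-phase electronic energy, counted from the first minimum. The step crosses a barrier of 1.5 kcal/mol. A single starting conformer stands behind the barrier. On the barrier the forecaster offered 6.0 kcal/mol, which is 4.5 kcal/mol too high. The same profile holds a barrier that comes to 7.2 kcal/mol for the way back. One barrier of the step, forward or back, is near the method's error. The electronic energies include no zero-point energy, and a hydrogen moves in this step.

A: And the overall energy?

B: Counted from the start, the final form is 5.7 kcal/mol lower. On end minus start the forecaster said -7.0 kcal/mol, which is 1.3 kcal/mol too low.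

A: What do the lengths at the transition state say?

B: At the saddle point C2-H4 is 1.64 Å, at the end 1.16 Å. The guess for C2-H4 at the saddle, 1.72 Å, lay 0.08 Å too long. At the transition state Co4-H4 stands at 1.50 Å; it is 1.48 Å at the start and 1.76 Å at the end. The forecast of 1.56 Å for Co4-H4 in the transition structure lay 0.06 Å too long. At the transition state Co4-C2 is 2.13 Å; it is 2.21 Å at the start and 2.23 Å at the end. Co4-C1 moves from 2.09 Å at the saddle point to 1.97 Å at the end. At the start C2-C1 is 1.36 Å, at the saddle point 1.40 Å, at the end 1.51 Å. The angle Co4-H4-C2 measures 85° at the transition state. The angle C1-Co4-H4 measures 89° at the saddle point. At the start Co4-C3 is 1.80 Å, at the saddle point 1.78 Å, at the end 1.78 Å.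

A: And the other forms of this molecule?

B: Forms with the ligands rearranged were not computed. No other reactive group of the molecule was examined. The drawing fixed which carbon ends on cobalt, and the calculation did not choose it.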